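Question: for the step `C#[C:3][C:1](C)(C[CH:2]=[O:8])[NH2:7]>>[H]/[N:7]=[C:1](\C)C[CH:2]([OH:8])[C:3]#C`, in what order do the bonds change along the path, where does the transition state lie, and how high is the barrier?

The answer starts from the reactant as drawn, `C#[C:3][C:1](C)(C[CH:2]=[O:8])[NH2:7]`. C1 is a quaternary carbon. It bears a methyl group, the amino nitrogen N7, the alkynyl carbon C3, and a methylene group that links it to the aldehyde carbon C2. C2 is double-bonded to O8, and H7 is one of the two hydrogens on N7. In the product, `[H]/[N:7]=[C:1](\C)C[CH:2]([OH:8])[C:3]#C`, the ethynyl group stands on C2, O8 bears the former H7, and N7 is double-bonded to C1. Four bonds are therefore made or lost: C2-C3 forms, O8-H7 forms, C1-C3 breaks, and N7-H7 breaks. In addition C1-N7 rises to a double bond and C2-O8 drops to a single bond. The reacting atoms C1, C3, C2, O8, H7 and N7 close a ring of six atoms at the transition state.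

What would one expect from the structures alone? The forecaster reasoned that a complete carbon-carbon bond must be stretched before the new one at C2 could compensate, and it reasoned that this should make the step demanding. It thought that the alkynyl carbon could bridge between C1 and C2 with some ease. It also thought that the nitrogen lone pair and the methyl group would stabilise positive character growing on C1. To the forecaster the hydrogen shift was the easier part of the event. It therefore expected a barrier above that of an ordinary proton transfer but below that of a bare alkyl shift. On the sequence, the forecaster reasoned that stretching N7-H7 would feed lone-pair donation into C1 and weaken C1-C3, so that N7-H7 should change before O8-H7. The forecaster judged the bond strengths on the two sides to be roughly balanced, so it expected a central transition state. With one cyclic transition state and no intermediate, it expected a path in one stage.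

Now the path itself, under two conventions. For the energies, unless something else is named, an energy here is an electronic energy at B3LYP-D3(BJ)/def2-SVP in the gas phase, and a barrier is counted from the minimum at the reactant end of the path. For the bonds, charges are IAO charges and bond orders are Wiberg bond orders in the IAO basis.

The place to look at the start of the stretch is the pair of bonds at C3 and the pair at H7. The calculation gives the following standing: 1% into the stretch of the path in which the bonds change, the electronic energy at B3LYP-D3(BJ)/def2-SVP in the gas phase stands at 16.6 kcal/mol above the minimum at the reactant end of the path; C2-C3 is 2.47 Å long (bond order 0.04), O8-H7 is 1.96 Å long (0.04), C1-C3 is 1.67 Å long (0.89), N7-H7 is 1.02 Å long (0.87).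

Next, look at the same four bonds at the top of the profile. There, 53% into that stretch the energy stands at 49.4 kcal/mol; C2-C3 is 2.06 Å long (bond order 0.43), O8-H7 is 1.73 Å long (0.12), C1-C3 is 2.33 Å long (0.20), N7-H7 is 1.05 Å long (0.77). As for the location of the top, the transition state lies at 53% of the stretch of the path in which the bonds change. On the position: the blind forecast that the transition state would be central does not hold: judged by how far the bond changes have come, the transition state is early.

Which of the two carbon-carbon bonds moves ahead of the other? The calculation finds that along the path C2-C3 lags behind C1-C3. How does the hydrogen compare with the carbon shift? Here along the path C2-C3 changes before N7-H7, and along the path O8-H7 lags behind C2-C3. On the two bonds to H7: the blind forecast that N7-H7 would change before O8-H7 along the path does not hold: along the path N7-H7 and O8-H7 change together. On the shape of the path: the forecast that the path would run in one stage holds: the path has a single stage.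

How high is the climb? The calculation gives a barrier of 49.4 kcal/mol in electronic energy above the minimum at the reactant end of the path at B3LYP-D3(BJ)/def2-SVP in the gas phase. Beside it stands a barrier of 52.9 kcal/mol in electronic energy above the minimum at the reactant end of the path at ωB97M-V/def2-TZVP//B3LYP-D3(BJ)/def2-SVP in the gas phase. On the height: the blind forecast of 38.0 kcal/mol for the barrier in electronic energy above the minimum at the reactant end of the path at B3LYP-D3(BJ)/def2-SVP in the gas phase came out 11.4 kcal/mol too low.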